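`CC/[CH:6]=[CH:7]/[CH2:4][SiH:5](C)C>>CC[C@H:6]([CH:7]=[CH2:4])[SiH:5](C)C`

`CC(C)(C)/[CH:6]=[CH:7]/[CH2:4][SiH:5](C)C>>CC(C)(C)[C@H:6]([SiH:5](C)C)[CH:7]=[CH2:4]`

The pair shown is made of two reactions of a single class: from left to right as drawn, a 1,3-silyl shift of an allylsilane each time.

What stays the same in both reactions is the working part of the molecule: the silicon Si5, with its hydrogen and two methyl groups, and the three-carbon chain C4, C7 and C6. On the left-hand side of the ethyl member and of the tert-butyl member stands a single open-chain allylsilane. There, Si5 sits on the methylene carbon C4, C4 is joined to C7, and C7 and C6 share a trans double bond. On the right-hand side of each member stands a single product in which Si5 sits on C6, and C7 and C4 make up a terminal vinyl group. C6 is a stereocentre in that product, drawn with one configuration.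

Si5-C6 forms and Si5-C4 breaks. C4-C7 rises to a double bond, and C7-C6 drops to a single bond.

The one group that differs is the group on C6: an ethyl group in the ethyl member, a tert-butyl group in the tert-butyl member. On both sides it sits directly on an atom whose bonds change. On the left-hand side, that atom is the alkene carbon C6. On the right-hand side, the same carbon also carries Si5 and the vinyl group.

Two reaction energies within 1.0 kcal/mol of each other are too close to call; otherwise the more negative one is named as the lower; the level B3LYP-D3(BJ)/def2-SVP and electronic energy are common to the four reaction energies; a reaction energy is, for both members, the difference between the reactant and the product, each at its lowest located minimum, left-hand side subtracted from right-hand side; the structures of reactants and products were optimised once, in the gas phase, and both media use them.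

In the gas phase the ethyl member shows a reaction energy of 2.9 kcal/mol, the tert-butyl member one of 4.2 kcal/mol; the difference comes to 1.3 kcal/mol, and the lower value belongs to the ethyl member.

In a conductor-like polarizable continuum model of acetonitrile, 2.9 kcal/mol is computed as the reaction energy of the ethyl member, 4.2 kcal/mol as that of the tert-butyl member; the ethyl member's reaction energy is the lower of the two, by 1.3 kcal/mol.

Subtracting the ethyl member's reaction energy from the tert-butyl member's gives the energy of a formal exchange: the tert-butyl member's reaction forwards, the ethyl member's backwards.

Putting the conductor-like model of acetonitrile in place of the gas phase shifts the ethyl member's reaction energy by 0.0 kcal/mol and the tert-butyl member's by 0.0 kcal/mol; the difference is +1.3 kcal/mol both times: unchanged to the tenth.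

From 183 reactions of this class 241 pairs were formed and counted: 0.2 kcal/mol is the median size of a difference's change, 0.1 kcal/mol that of a reaction energy's shift; in eight pairs out of ten the change is 0.5 kcal/mol or less; a lower member is named in the gas phase in 133 pairs; in the conductor-like model of acetonitrile that member stays lower in 122, gives way in none, and the call is too close in 11; that count includes this pair.

Given a further pair from this class, the difference in the gas phase serves as the estimate in the conductor-like model of acetonitrile, to within 0.5 kcal/mol eight times out of ten; the lower member stays the lower in 122 of 133 pairs that can be ranked; in this class one reaction energy alone shifts no more than a difference changes: 0.1 kcal/mol against 0.2 kcal/mol in the median; what is measured is the change of medium, not the error of the continuum model.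

The rule holds exactly here: the difference is the same to the tenth at both settings; and the ethyl member keeps the lower reaction energy from the gas phase to the conductor-like model of acetonitrile.

How often such an estimate holds was counted on some computed cases of the class; for further cases it may hold less often.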